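Which numbers can be quoted as the barrier of the step `[N-:6]=[N+:2]=[O:9].C/[CH:1]=[CH:5]\OC(F)(F)F>>C[C@@H:1]1[N:6]=[N:2][O:9][C@@H:5]1OC(F)(F)F`, and what does each of them count?

As drawn, C1 carries a methyl group, and C5 carries an oxygen that bears a trifluoromethyl group. C1 and C5 are joined by a double bond. In nitrous oxide, N2 stands between the two end atoms, N6 and O9. O9-C5 and N6-C1 form, C5-C1 and N2-O9 each drop to a single bond, and the product holds a ring of five atoms.

The step drawn here, read from left to right, is a 1,3-dipolar cycloaddition of nitrous oxide to an alkene.

The forecaster thought that a very stable nitrous oxide would be a reluctant partner. It reasoned that bending it and pyramidalizing both alkene carbons would cost a great deal before any bonding gain. It reasoned that the trifluoromethyl group would mute the donor effect of the ether oxygen on C5. The forecaster reasoned that two sigma bonds replacing two pi bonds would release energy, and that the weak nitrogen-oxygen single bond of the ring would give part of it back.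

The level is ωB97M-V/def2-TZVP//B3LYP-D3(BJ)/def2-SVP in the gas phase, the energies are given in electronic energy and a barrier is counted from the separated molecules, unless something else is named. The calculation finds a 30.4 kcal/mol barrier above the separated molecules, in electronic energy at ωB97M-V/def2-TZVP//B3LYP-D3(BJ)/def2-SVP in the gas phase. The blind forecast of 27.0 kcal/mol for the barrier in electronic energy above the separated molecules at ωB97M-V/def2-TZVP//B3LYP-D3(BJ)/def2-SVP in the gas phase proved 3.4 kcal/mol too low.

Zero-point energy is the vibrational energy that a molecule keeps even in its lowest state. With this term the step has a 31.4 kcal/mol barrier above the separated molecules, in electronic energy with zero-point energy at ωB97M-V/def2-TZVP//B3LYP-D3(BJ)/def2-SVP in the gas phase. Enthalpy brings a 30.6 kcal/mol barrier above the separated molecules, in enthalpy at ωB97M-V/def2-TZVP//B3LYP-D3(BJ)/def2-SVP in the gas phase. Free energy opens with a 42.6 kcal/mol barrier above the separated molecules, in free energy (harmonic, 1 atm) at ωB97M-V/def2-TZVP//B3LYP-D3(BJ)/def2-SVP in the gas phase. The treatment of the low modes then gives a 42.8 kcal/mol barrier above the separated molecules, in free energy (low modes after Grimme, 1 atm) at ωB97M-V/def2-TZVP//B3LYP-D3(BJ)/def2-SVP in the gas phase. The other standard state comes to a 40.7 kcal/mol barrier above the separated molecules, in free energy (harmonic, 1 M) at ωB97M-V/def2-TZVP//B3LYP-D3(BJ)/def2-SVP in the gas phase. Its counterpart with the treated low modes is a 40.9 kcal/mol barrier above the separated molecules, in free energy (low modes after Grimme, 1 M) at ωB97M-V/def2-TZVP//B3LYP-D3(BJ)/def2-SVP in the gas phase.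

The next question is the level of theory, on unchanged geometries. The barrier in electronic energy above the separated molecules in the gas phase, always with the saddle point and the minima on both sides as optimised at B3LYP-D3(BJ)/def2-SVP, comes to 24.8 kcal/mol at B3LYP-D3(BJ)/def2-SVP, 33.3 kcal/mol at M06-2X/def2-TZVP, 25.3 kcal/mol at PBE0-D3(BJ)/def2-SVP, 33.3 kcal/mol at ωB97X-D/def2-TZVP and 30.4 kcal/mol at ωB97M-V/def2-TZVP. Each other level can now be held against the one that made the geometries. Set against B3LYP-D3(BJ)/def2-SVP, M06-2X/def2-TZVP//B3LYP-D3(BJ)/def2-SVP raises the barrier, counted from the separated molecules, by 8.5 kcal/mol; both barriers are in electronic energy in the gas phase. Set against B3LYP-D3(BJ)/def2-SVP, ωB97X-D/def2-TZVP//B3LYP-D3(BJ)/def2-SVP raises the barrier, counted from the separated molecules, by 8.5 kcal/mol; both barriers are in electronic energy in the gas phase. Set against B3LYP-D3(BJ)/def2-SVP, PBE0-D3(BJ)/def2-SVP//B3LYP-D3(BJ)/def2-SVP moves the barrier, counted from the separated molecules, by 0.5 kcal/mol: the two values count as about the same; both barriers are in electronic energy in the gas phase.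

Continuum solvent comes last, one solvent at a time. Going from the gas phase to a conductor-like polarizable continuum model of acetonitrile at B3LYP-D3(BJ)/def2-SVP, in electronic energy, moves the barrier, counted from the separated molecules, by 0.1 kcal/mol: the two values count as about the same; going from the gas phase to the SMD (solvation model based on density) continuum model of acetonitrile at B3LYP-D3(BJ)/def2-SVP, in electronic energy, lowers the barrier, counted from the separated molecules, by 1.6 kcal/mol. The second solvent is treated in the same two ways. Going from the gas phase to a conductor-like polarizable continuum model of toluene at B3LYP-D3(BJ)/def2-SVP, in electronic energy, moves the barrier, counted from the separated molecules, by 0.0 kcal/mol: the two values count as about the same; going from the gas phase to the SMD (solvation model based on density) continuum model of toluene at B3LYP-D3(BJ)/def2-SVP, in electronic energy, moves the barrier, counted from the separated molecules, by 0.8 kcal/mol: the two values count as about the same.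

The step leads to the ring. The path has a reaction energy that comes to -13.5 kcal/mol between the minima at the two ends of the path, in electronic energy at ωB97M-V/def2-TZVP//B3LYP-D3(BJ)/def2-SVP in the gas phase. The geometry's own level has a reaction energy that comes to -6.9 kcal/mol between the minima at the two ends of the path, in electronic energy at B3LYP-D3(BJ)/def2-SVP in the gas phase. The two sides also show a reaction energy that comes to -16.2 kcal/mol between the separate, relaxed molecules of the two sides, in electronic energy at ωB97M-V/def2-TZVP//B3LYP-D3(BJ)/def2-SVP in the gas phase. The blind forecast of -17.0 kcal/mol for the reaction energy in electronic energy between the separate, relaxed molecules of the two sides at ωB97M-V/def2-TZVP//B3LYP-D3(BJ)/def2-SVP in the gas phase proved 0.8 kcal/mol too low, which counts as a hit.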